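The reaction as drawn is `CC(=O)OCC[CH2:6][C:3](=O)[CH:8]=[N+:7]=[N-:9]>>CC(=O)OCC[CH2:6][CH:8]=[C:3]=O.[N:7]#[N:9]`. Begin with what sits on the reacting atoms in the starting molecule, `CC(=O)OCC[CH2:6][C:3](=O)[CH:8]=[N+:7]=[N-:9]`. C8 carries one hydrogen and the diazo group: N7 is bonded to C8, N9 stands at the end of that short chain, and the drawing puts a formal plus charge on N7 and a formal minus charge on N9. Next to C8 stands C3, the ketone carbon, with its oxygen double-bonded to it. On the other side of C3 comes C6, a plain methylene group with two hydrogens. From C6 the chain runs through two other methylene groups to the single-bonded oxygen of an acetate ester. The starting molecule is therefore a diazo ketone, with the diazo carbon at one end of the ketone and an open carbon chain at the other, and that chain ends in the ester group. The molecule holds no ring.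

The step drawn here, read from left to right, is a Wolff rearrangement.

Now the bonds, atom by atom. C6 starts out on C3 and ends up on C8. In this one step the new bond C6-C8 forms and C6-C3 breaks. C8-N7 breaks as well, and the two nitrogens leave as `[N:7]#[N:9]`, with N7-N9 rising to a triple bond. That makes one bond formed and two broken. C3-C8 rises to a double bond. The organic product is the ketene `CC(=O)OCC[CH2:6][CH:8]=[C:3]=O`. In it C3 is bonded to just two atoms, its oxygen and C8, with a double bond to each. C8 now carries its hydrogen, C3 and C6. C6 keeps its two hydrogens and its link to the rest of the chain, and it now hangs from C8. The oxygen stays on C3 from start to finish. The acetate ester and the two other methylene groups appear unchanged on the product side. Both products are drawn with no formal charges, and the plus and minus of the diazo group are gone from the drawing.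

How far a bond has come means the share that it has made of its change in Wiberg bond order between the path's two ends; energies are electronic, at B3LYP-D3(BJ)/def2-SVP, in the gas phase, counted from the minimum at the reactant end of the path. This step's barrier is 43.1 kcal/mol and its reaction energy -22.8 kcal/mol. The saddle point has C6-C8 at 2.22 Å (bond order 0.18), C6-C3 at 1.60 Å (bond order 0.79) and C8-N7 at 2.22 Å (bond order 0.20). There the three forming and breaking bonds have come 40% of their way on the mean; in its class, 96 steps computed alike, the median is 40% and eight of ten lie between 39% and 41%: this step lies at that median. Up to a reaction energy of -23.2 kcal/mol, their median, these steps make up the more downhill half, with saddle points at a median of 40%; the other half at 40%: within a point of each other: in this class the two halves do not part; this step is of the less downhill half. Beside two other classes computed alike, from the most downhill on, each with its median reaction energy and the median of how far the bonds have come at its saddle points: 1,474 steps of the kind a 1,3-dipolar cycloaddition of a nitrile oxide to an alkene: -34.6 kcal/mol, 26%; this step's own class, 96 steps: -23.2 kcal/mol, 40%; 383 steps of the kind an azide-tetrazole ring closure: +0.9 kcal/mol, 36%. Eight of ten or more of the steps of this step's class keep within one point of its median; allow for as much on a next step of the class. With the geometries unchanged, a better level, ωB97M-V/def2-TZVP, gives this step a barrier of 32.7 kcal/mol and a reaction energy of -33.5 kcal/mol. At ωB97M-V/def2-TZVP the median reaction energy for this step's class would be about -33 kcal/mol in place of -23.2 kcal/mol. At ωB97M-V/def2-TZVP the median reaction energy for the 1,3-dipolar cycloaddition of a nitrile oxide to an alkene would be about -45 kcal/mol in place of -34.6 kcal/mol. At ωB97M-V/def2-TZVP the median reaction energy for the azide-tetrazole ring closure would be about -5 kcal/mol in place of +0.9 kcal/mol, so over half of the steps counted for it are downhill, not uphill.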